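`O=[N+]([O-])c1ccc([C@@H:5]2[CH2:6][C:3](C(F)(F)F)=[N:9]2)cc1>>O=[N+]([O-])c1ccc(/[CH:5]=[N:9]\[C:3](C(F)(F)F)=[CH2:6])cc1`

`CO[C@@H:5]1[CH2:6][C:3](C(F)(F)F)=[N:9]1>>CO/[CH:5]=[N:9]\[C:3](C(F)(F)F)=[CH2:6]`

One class holds both reactions shown: taken from left to right as drawn, either one is a four-electron ring opening of a 1-azetine.

Single change between the two: the group on C5, a 4-nitrophenyl ring in the 4-nitrophenyl member and a methoxy group in the methoxy member. Left-hand side of each reaction: a four-membered ring of three carbons and one nitrogen. Ring order is C5, C6, C3, N9, and back to C5. C5 has the changed group and one hydrogen, C6 is a methylene, C3 has a trifluoromethyl group, and C3 and N9 are doubly bonded. Right-hand side of each: an open chain with no ring, running C5, N9, C3, C6, with C6 as a methylene end.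

Bond changes, the same in both members. C6-C5 breaks, and no new atom pair gets joined. N9-C5 rises to a double bond. C6-C3 rises to a double bond. C3-N9 drops to a single bond.

Placement of the changed group, on both sides of both reactions: directly on C5, an atom whose bonds change. On the left, C5 is one end of the bond that breaks; on the right, it is the carbon end of the N9-C5 double bond. In the methoxy member, oxygen is the atom on C5, and the methyl sits on that oxygen. In the 4-nitrophenyl member, a ring carbon is the atom on C5, and the nitro group stands on the ring carbon opposite it.

Structures are not part of the comparison: reactants and products are those optimised at B3LYP-D3(BJ)/def2-SVP for both levels; for both members the reaction energy is taken between the reactant and the product, each at its lowest located minimum, right-hand side less left-hand side; two reaction energies within 1.0 kcal/mol of each other are too close to call; otherwise the more negative one is named as the lower; neither the kind of energy nor the medium changes: each number is an electronic reaction energy in the gas phase.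

At B3LYP-D3(BJ)/def2-SVP the 4-nitrophenyl member shows a reaction energy of -8.4 kcal/mol, the methoxy member one of -15.2 kcal/mol: the methoxy member is lower in reaction energy by 6.8 kcal/mol.

At ωB97M-V/def2-TZVP the reaction energy of the 4-nitrophenyl member is -2.4 kcal/mol and that of the methoxy member -8.5 kcal/mol: the methoxy member is lower in reaction energy by 6.1 kcal/mol.

Subtracting the 4-nitrophenyl member's reaction energy from the methoxy member's gives the energy of a formal exchange: the methoxy member's reaction forwards, the 4-nitrophenyl member's backwards.

The shifts from B3LYP-D3(BJ)/def2-SVP to ωB97M-V/def2-TZVP are +6.0 kcal/mol (the 4-nitrophenyl member) and +6.7 kcal/mol (the methoxy member); that takes the difference from -6.8 kcal/mol to -6.1 kcal/mol: a change of 0.7 kcal/mol.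

For 399 pairs from 336 reactions of the class, by size, reaction energies shift by 5.2 kcal/mol in the median and differences change by 0.8 kcal/mol; eight in ten differences change by no more than 1.6 kcal/mol; 308 pairs can be ranked at B3LYP-D3(BJ)/def2-SVP, and at ωB97M-V/def2-TZVP the ranking is unchanged in 261, reversed in none and lost, as too close, in 47; this pair was itself counted.

For one more pair from the class, estimate the difference at ωB97M-V/def2-TZVP by the one at B3LYP-D3(BJ)/def2-SVP; eight times out of ten the two lie within 1.6 kcal/mol; in 261 of the 308 ranked pairs the lower member stays the same; for a single reaction energy the median shift is 5.2 kcal/mol, two times the difference's 0.8 kcal/mol or more; whether either level is right in itself, these counts do not say.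

This pair: a change of 0.7 kcal/mol in the difference, within the 1.6 kcal/mol that covers eight pairs in ten; at B3LYP-D3(BJ)/def2-SVP as at ωB97M-V/def2-TZVP, the lower reaction energy belongs to the methoxy member.

How often such an estimate holds was counted on some computed cases of the class; for further cases it may hold less often.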